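`Fc1cccc([C:5]#[CH:1])c1.C[S:4][OH:3]`

Two bonds have to be made, C1-H3 and C5-S4, and one has to be broken, O3-H3, in `Fc1cccc([C:5]#[CH:1])c1.C[S:4][OH:3]>>C[S@:4]([C:5](c1cccc(F)c1)=[CH2:1])=[O:3]`. H3 moves from O3 to C1, and S4 attaches to C5, the alkyne carbon that carries the fluorophenyl ring. C1-C5 is drawn as a triple bond in the alkyne and as a double bond in the product, and O3-S4 goes from a single to a double bond. As drawn, from left to right, this step is a syn addition of a sulfenic acid to an alkyne over five centres, giving the vinyl sulfoxide.

How high is the barrier of this step, and can one number answer that? In which kind of energy is it told, and from which zero is it counted? Here the level is ωB97M-V/def2-TZVP//B3LYP-D3(BJ)/def2-SVP in the gas phase, energies are told in electronic energy and a barrier is measured from the separated molecules, save where something else is named. The bare saddle point of the step then stands at a barrier of 12.4 kcal/mol in electronic energy above the separated molecules at ωB97M-V/def2-TZVP//B3LYP-D3(BJ)/def2-SVP in the gas phase.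

What happens as the kind of energy changes? Zero-point energy comes next, and the step has a barrier of 10.8 kcal/mol in electronic energy with zero-point energy above the separated molecules at ωB97M-V/def2-TZVP//B3LYP-D3(BJ)/def2-SVP in the gas phase. Enthalpy follows with a barrier of 10.2 kcal/mol in enthalpy above the separated molecules at ωB97M-V/def2-TZVP//B3LYP-D3(BJ)/def2-SVP in the gas phase.

The free energy of activation is the difference in free energy between the transition state and the chosen starting point, the quantity that enters the rate constant of a step.

The same saddle point carries a barrier of 22.7 kcal/mol in free energy (harmonic, 1 atm) above the separated molecules at ωB97M-V/def2-TZVP//B3LYP-D3(BJ)/def2-SVP in the gas phase. What does a different treatment of the low modes give? The calculation reaches a barrier of 23.7 kcal/mol in free energy (low modes after Grimme, 1 atm) above the separated molecules at ωB97M-V/def2-TZVP//B3LYP-D3(BJ)/def2-SVP in the gas phase.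

And the standard state? The harmonic treatment now has a barrier of 20.8 kcal/mol in free energy (harmonic, 1 M) above the separated molecules at ωB97M-V/def2-TZVP//B3LYP-D3(BJ)/def2-SVP in the gas phase. The low-mode treatment has a barrier of 21.8 kcal/mol in free energy (low modes after Grimme, 1 M) above the separated molecules at ωB97M-V/def2-TZVP//B3LYP-D3(BJ)/def2-SVP in the gas phase.

From where else can the count begin? The alkyne and the sulfenic acid can meet in a complex, and that minimum offers a second zero. Here the step has a barrier of 19.0 kcal/mol in electronic energy above the complex of the two partners at ωB97M-V/def2-TZVP//B3LYP-D3(BJ)/def2-SVP in the gas phase. The same zero also gives a barrier of 17.6 kcal/mol in free energy (low modes after Grimme, 1 atm) above the complex of the two partners at ωB97M-V/def2-TZVP//B3LYP-D3(BJ)/def2-SVP in the gas phase.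

How far apart do the two zeros lie? Counted from the complex of the two partners the barrier in electronic energy at B3LYP-D3(BJ)/def2-SVP in the gas phase is 9.0 kcal/mol higher than counted from the separated molecules. The depth of the complex is no sharp number here: in a double-zeta basis close partners borrow each other's basis functions, and that lowers both the complex and the transition state by a few kcal/mol against the separated molecules.

Where does the step lead? It ends in the product `C=C(c1cccc(F)c1)[S@@](C)=O`. The step has a reaction energy that comes to -17.9 kcal/mol in electronic energy between the minima at the two ends of the path at B3LYP-D3(BJ)/def2-SVP in the gas phase. The path shows a reaction energy that comes to -24.9 kcal/mol in electronic energy between the minima at the two ends of the path at ωB97M-V/def2-TZVP//B3LYP-D3(BJ)/def2-SVP in the gas phase.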